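What can be read off the drawing alone? In `COC(=O)[N-:9][N+:6](C)=[CH2:1]` the methylene carbon C1 is doubly bonded to N6, which bears a methyl group and the positive charge; next to it sits N9, negatively charged and attached to the ester group. In `C[C:8]#[C:5]CO` the triple bond runs between C5, which carries the hydroxymethyl group, and C8, which carries a methyl group. C1-C5 forms and N9-C8 forms, and the result is `COC(=O)N1C(C)=C(CO)CN1C`, a five-membered ring.

How high a climb would one expect from that? The forecaster reasoned that the ester group on N9 pulls density from the nitrogen and damps the dipole's nucleophilicity. It reasoned that the alkyne, with only alkyl-type groups, should be neither activated nor polarized. The forecaster concluded that the barrier should exceed that of a terminal alkyne. For the reaction energy, the forecaster argued that trading a triple bond and a charge-separated dipole for two sigma bonds should release a great deal of energy.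

Before any number can mean something, its convention has to be known: barriers are counted from the separated molecules; unless something else is named they are given in electronic energy, in the gas phase, at ωB97M-V/def2-TZVP//B3LYP-D3(BJ)/def2-SVP. Under that convention the saddle point stands at a barrier in electronic energy above the separated molecules at ωB97M-V/def2-TZVP//B3LYP-D3(BJ)/def2-SVP in the gas phase that comes to 7.8 kcal/mol. On the barrier, the blind forecast of 21.0 kcal/mol for the barrier in electronic energy above the separated molecules at ωB97M-V/def2-TZVP//B3LYP-D3(BJ)/def2-SVP in the gas phase was 13.2 kcal/mol too high. The product side enters with a reaction energy of -67.0 kcal/mol in electronic energy between the separate, relaxed molecules of the two sides at ωB97M-V/def2-TZVP//B3LYP-D3(BJ)/def2-SVP in the gas phase. The blind forecast of -50.0 kcal/mol for the reaction energy in electronic energy between the separate, relaxed molecules of the two sides at ωB97M-V/def2-TZVP//B3LYP-D3(BJ)/def2-SVP in the gas phase was 17.0 kcal/mol too high.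

Which other kinds of energy can be quoted for the same saddle point? With the vibrations' lowest levels included, one has a barrier in electronic energy with zero-point energy above the separated molecules at ωB97M-V/def2-TZVP//B3LYP-D3(BJ)/def2-SVP in the gas phase that comes to 8.9 kcal/mol. Next comes a barrier in enthalpy above the separated molecules at ωB97M-V/def2-TZVP//B3LYP-D3(BJ)/def2-SVP in the gas phase that comes to 8.4 kcal/mol. The free energy of activation is the difference in free energy between the saddle point and its starting point, the quantity that enters a rate. Its plainest version is a barrier in free energy (harmonic, 1 atm) above the separated molecules at ωB97M-V/def2-TZVP//B3LYP-D3(BJ)/def2-SVP in the gas phase that comes to 23.1 kcal/mol. What does the handling of the soft vibrations change? The answer is a barrier in free energy (low modes after Grimme, 1 atm) above the separated molecules at ωB97M-V/def2-TZVP//B3LYP-D3(BJ)/def2-SVP in the gas phase that comes to 22.9 kcal/mol. With the other standard state as well, the calculation yields a barrier in free energy (low modes after Grimme, 1 M) above the separated molecules at ωB97M-V/def2-TZVP//B3LYP-D3(BJ)/def2-SVP in the gas phase that comes to 21.0 kcal/mol.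

What do other levels say on the same geometries? Here with the saddle point and the minima on both sides kept as optimised at B3LYP-D3(BJ)/def2-SVP, the barrier in electronic energy above the separated molecules in the gas phase comes to 2.7 kcal/mol at B3LYP-D3(BJ)/def2-SVP, 2.2 kcal/mol at B3LYP-D3(BJ)/6-31G(d), 7.2 kcal/mol at M06-2X/6-311+G(d,p) and 7.8 kcal/mol at ωB97M-V/def2-TZVP. And a surrounding medium? For the polar one, going from the gas phase to the SMD (solvation model based on density) continuum model of acetonitrile at B3LYP-D3(BJ)/def2-SVP, in electronic energy, raises the barrier, counted from the separated molecules, by 2.5 kcal/mol. For the other, going from the gas phase to the SMD (solvation model based on density) continuum model of toluene at B3LYP-D3(BJ)/def2-SVP, in electronic energy, raises the barrier, counted from the separated molecules, by 1.5 kcal/mol.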